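How many ways can this diene and this aldehyde close a ring, and how high is the barrier on each?

Start with what goes in, the same on every path: `Cl/[CH:2]=[CH:1]\[CH:5]=[CH2:9]` and `FC[CH:7]=[O:3]`. In the chain, C2 carries the chlorine and is double-bonded to C1, C1 is singly bonded to C5, and C5 is double-bonded to the methylene end C9. In the aldehyde, C7 carries the fluoromethyl group and is double-bonded to O3. The two chain ends have to bond to the two ends of C7-O3, and there are two ways to pair them. On the meta paths, C9-C7 forms and C2-O3 forms, as drawn in `Cl/[CH:2]=[CH:1]\[CH:5]=[CH2:9].FC[CH:7]=[O:3]>>FC[C@@H:7]1[CH2:9][CH:5]=[CH:1][C@H:2](Cl)[O:3]1`. On the ortho paths, C2-C7 forms and C9-O3 forms, as drawn in `Cl/[CH:2]=[CH:1]\[CH:5]=[CH2:9].FC[CH:7]=[O:3]>>FC[C@H:7]1[C@@H:2](Cl)[CH:1]=[CH:5][CH2:9][O:3]1`.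

Each pairing then goes by two names, exo and endo, with the same bonds forming. The exo meta path leads to `FC[C@@H]1CC=C[C@H](Cl)O1` and the endo meta path to `FC[C@@H]1CC=C[C@@H](Cl)O1`. The exo ortho path leads to `FC[C@@H]1OCC=C[C@@H]1Cl` and the endo ortho path to `FC[C@H]1OCC=C[C@@H]1Cl`. Each product is a six-membered ring holding one oxygen.

Two terms need fixing before we follow the bonds: charges are IAO charges and bond orders are Wiberg bond orders in the IAO basis, at B3LYP-D3(BJ)/def2-SVP. In the meta ring as drawn, C7-O3 drops to a single bond, C5-C1 rises to a double bond, C1-C2 drops to a single bond and C9-C5 drops to a single bond.

That leaves three questions. How far apart are the bonding atoms at each transition state? How high is each barrier from the common zero? Does any path stand clear of the others?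

Take the paths in turn; at each transition state the reacting atoms form a ring of six atoms. Begin with the exo meta path. The optimised saddle point has lengths of 2.10 Å for C9-C7 and 2.02 Å for C2-O3 at the transition state of the exo meta path. An energy needs its convention: the setting, unless another is named: electronic energy, ωB97M-V/def2-TZVP//B3LYP-D3(BJ)/def2-SVP, the gas phase, with a barrier measured from the separated molecules. For this structure the calculation arrives at a 29.5 kcal/mol barrier in electronic energy above the separated molecules at ωB97M-V/def2-TZVP//B3LYP-D3(BJ)/def2-SVP in the gas phase on the exo meta path. Past it comes a reaction energy on the exo meta path of -30.4 kcal/mol in electronic energy between the separate, relaxed molecules of the two sides at ωB97M-V/def2-TZVP//B3LYP-D3(BJ)/def2-SVP in the gas phase.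

Next is the exo ortho path, with the other pairing at work. Its saddle point shows lengths of 2.10 Å for C2-C7 and 2.03 Å for C9-O3 at the transition state of the exo ortho path. That structure comes to a 29.7 kcal/mol barrier in electronic energy above the separated molecules at ωB97M-V/def2-TZVP//B3LYP-D3(BJ)/def2-SVP in the gas phase on the exo ortho path. Past it comes a reaction energy on the exo ortho path of -29.3 kcal/mol in electronic energy between the separate, relaxed molecules of the two sides at ωB97M-V/def2-TZVP//B3LYP-D3(BJ)/def2-SVP in the gas phase.

Now the endo name, with the meta pairing again. The computed saddle point has lengths of 2.08 Å for C9-C7 and 2.02 Å for C2-O3 at the transition state of the endo meta path. It comes to a 28.5 kcal/mol barrier in electronic energy above the separated molecules at ωB97M-V/def2-TZVP//B3LYP-D3(BJ)/def2-SVP in the gas phase on the endo meta path. Ring closure ends with a reaction energy on the endo meta path of -34.3 kcal/mol in electronic energy between the separate, relaxed molecules of the two sides at ωB97M-V/def2-TZVP//B3LYP-D3(BJ)/def2-SVP in the gas phase.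

The endo ortho path remains. Its saddle point shows lengths of 2.07 Å for C2-C7 and 2.03 Å for C9-O3 at the transition state of the endo ortho path. That structure has a 27.8 kcal/mol barrier in electronic energy above the separated molecules at ωB97M-V/def2-TZVP//B3LYP-D3(BJ)/def2-SVP in the gas phase on the endo ortho path. Ring closure ends with a reaction energy on the endo ortho path of -29.6 kcal/mol in electronic energy between the separate, relaxed molecules of the two sides at ωB97M-V/def2-TZVP//B3LYP-D3(BJ)/def2-SVP in the gas phase.

Where does that leave the four paths? Set the two endo paths side by side: the barrier in electronic energy above the separated molecules at ωB97M-V/def2-TZVP//B3LYP-D3(BJ)/def2-SVP in the gas phase of the endo meta path and that of the endo ortho path lie 0.7 kcal/mol apart, which counts as about the same. In the calculation, the endo ortho path and the endo meta path lie too close to name a winner. For the two exo paths, the barrier in electronic energy above the separated molecules at ωB97M-V/def2-TZVP//B3LYP-D3(BJ)/def2-SVP in the gas phase on the exo meta path, 29.5 kcal/mol, and that on the exo ortho path, 29.7 kcal/mol, are about the same. Across the names, from the endo ortho path to the exo meta path the barrier in electronic energy above the separated molecules at ωB97M-V/def2-TZVP//B3LYP-D3(BJ)/def2-SVP in the gas phase goes up by 1.7 kcal/mol, from 27.8 kcal/mol to 29.5 kcal/mol. With the ortho pairing on the exo side, from the endo ortho path to the exo ortho path the barrier in electronic energy above the separated molecules at ωB97M-V/def2-TZVP//B3LYP-D3(BJ)/def2-SVP in the gas phase goes up by 1.9 kcal/mol, from 27.8 kcal/mol to 29.7 kcal/mol. The four paths show a range of 1.9 kcal/mol between the lowest and the highest value of the barrier in electronic energy above the separated molecules at ωB97M-V/def2-TZVP//B3LYP-D3(BJ)/def2-SVP in the gas phase in the series.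

How far along is each transition state? The transition state of the exo meta path is early, and the transition state of the endo meta path is early. For the ortho pairing, the transition state of the exo ortho path is central, and the transition state of the endo ortho path is central.

The chain ends C2 and C9 carry charge at these saddle points. The meta pairing brings -0.29 e on C9 at the transition state of the exo meta path and -0.01 e on C2. With the endo name it brings -0.29 e on C9 at the transition state of the endo meta path and -0.01 e on C2. The ortho pairing brings -0.18 e on C2 at the transition state of the exo ortho path and -0.12 e on C9. With the endo name it brings -0.16 e on C2 at the transition state of the endo ortho path and -0.12 e on C9.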